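`c1ccc([C:2]#[N+:4][S-:7])cc1.C1CC1[CH:9]=[CH2:3]`

Both reactions share one partner, `c1ccc([C:2]#[N+:4][S-:7])cc1`, a chain of C2, N4 and S7 with a phenyl ring on C2, a formal positive charge on N4 and a formal negative charge on S7. Both also share the bond changes. The other partner offers a terminal double bond, C9-C3, and the reaction joins its two carbons to the two ends of the chain: `c1ccc([C:2]#[N+:4][S-:7])cc1.C1CC1[CH:9]=[CH2:3]>>c1ccc([C:2]2=[N:4][S:7][CH2:3][C@H:9]2C2CC2)cc1`. Two bonds form, C2-C9 and S7-C3, while C9-C3 drops to a single bond and C2-N4 drops from a triple to a double bond. The product in each case holds a five-membered ring.

One thing differs, the group on C9. The cyclopropyl member carries a cyclopropyl ring there, as in `C=CC1CC1`. The dimethoxyboryl member carries a boron atom with two methoxy groups, as in `C=CB(OC)OC`, and its reaction reads `c1ccc([C:2]#[N+:4][S-:7])cc1.COB(OC)[CH:9]=[CH2:3]>>COB(OC)[C@H:9]1[C:2](c2ccccc2)=[N:4][S:7][CH2:3]1`. The group sits directly on an atom that gains a bond, C9, while its partner C3 carries two hydrogens in both reactions. How high is the barrier with each group? Does the exchange at C9 show up in the new bond at C9, in the new bond at C3, or in neither? Where does each step end?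

The setting, unless another is named: electronic energy, ωB97M-V/def2-TZVP//B3LYP-D3(BJ)/def2-SVP, the gas phase, with a barrier measured from the separated molecules. In the calculation, going from the cyclopropyl member to the dimethoxyboryl member lowers the barrier in electronic energy above the separated molecules at ωB97M-V/def2-TZVP//B3LYP-D3(BJ)/def2-SVP in the gas phase by 6.8 kcal/mol, from 10.8 kcal/mol to 4.0 kcal/mol.

Now the two transition states. Bond orders are Wiberg bond orders in the IAO basis, at B3LYP-D3(BJ)/def2-SVP. The bond to ask about next is C2-C9, which ends on the substituted carbon, and beside it S7-C3. How far has each come in the cyclopropyl member? At the transition state of the cyclopropyl member, C2-C9 and S7-C3 are about equally far along. And in the dimethoxyboryl member? At the transition state of the dimethoxyboryl member, S7-C3 and C2-C9 are about equally far along. Set side by side, the two members are about the same in the mean share of their change in bond order that the two forming bonds have made, the share of its change in bond order that C2-C9 has made and the share of its change in bond order that S7-C3 has made, all at the transition state. How evenly do the two new bonds change? The synchronicity at the transition state of the cyclopropyl member, 1.00, is larger than that at the transition state of the dimethoxyboryl member, 0.93. Along the path, the transition state is early in both members.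

The end of each step comes next, the relaxed ring against the separate partners: the reaction energy in electronic energy between the separate, relaxed molecules of the two sides at ωB97M-V/def2-TZVP//B3LYP-D3(BJ)/def2-SVP in the gas phase for the dimethoxyboryl member, -52.8 kcal/mol, is lower than that for the cyclopropyl member, -50.6 kcal/mol. The barriers can also be read at the level of the optimised geometries: the barrier in electronic energy above the separated molecules at B3LYP-D3(BJ)/def2-SVP in the gas phase for the cyclopropyl member, 7.0 kcal/mol, is higher than that for the dimethoxyboryl member, -0.9 kcal/mol.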